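`CC(Cl)=[C:6]=[O:1].O=[C:5]=[CH:9]C(F)(F)F`

Between C9, C6, C5 and O1, which bonds have to be made and which have to change in `CC(Cl)=[C:6]=[O:1].O=[C:5]=[CH:9]C(F)(F)F>>C/C(Cl)=[C:6]1\[O:1][C:5](=O)[C@@H:9]1C(F)(F)F`? As drawn, from left to right, this step is a [2+2] cycloaddition of two ketenes to a 4-alkylidene beta-lactone (the diketene type).

What are the two molecules? One, `CC(Cl)=[C:6]=[O:1]`, is a ketene: C6 is doubly bonded to O1 and doubly bonded to a carbon that bears a chlorine atom and a methyl group. The other, `O=[C:5]=[CH:9]C(F)(F)F`, is a ketene too: C5 carries a doubly bonded oxygen and is doubly bonded to C9, and C9 bears one hydrogen and a trifluoromethyl group.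

Which bonds are new? Two bonds form. C9-C6 forms, joining the carbon with the trifluoromethyl group to the central carbon of the chlorine-bearing ketene. C5-O1 forms, joining the central carbon of the trifluoromethyl ketene to the oxygen of its partner.

Which bonds lose order? C9-C5 drops to a single bond. C6-O1 drops to a single bond. No bond breaks outright: each of these two remains in the product as a single link.

What stays as drawn at the reacting atoms? The double bond from C6 to the carbon with chlorine and methyl stands on both sides of the arrow. The doubly bonded oxygen on C5 stands on both sides as well.

What is new in the product, `C/C(Cl)=[C:6]1\[O:1][C:5](=O)[C@@H:9]1C(F)(F)F`? A ring of four atoms, C6, O1, C5 and C9, closed by the two new bonds. C6 now bears O1, C9 and the double bond outside the ring. C5 is a carbonyl carbon between O1 and C9. C9 is a stereocentre with its hydrogen, its trifluoromethyl group, C5 and C6.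

Both barriers count from the separated molecules, at B3LYP-D3(BJ)/def2-SVP, with geometries and harmonic frequencies of that level, as ideal gases at 298.15 K and 1 atm each; in this class two molecules meet at the saddle point. The Gibbs free energy of activation is the electronic barrier plus the changes in zero-point energy and thermal enthalpy, plus the entropy term, which is minus the temperature times the change in entropy. The barrier goes from 20.6 kcal/mol in electronic energy to 34.5 kcal/mol in free energy: by +13.9 kcal/mol. By itself the entropy term is +13.5 kcal/mol: two molecules that moved freely are one unit at the saddle point, and that motion is now vibration. 272 reactions of the class are counted: their median correction is +14.0 kcal/mol, and four of five run from +13.1 kcal/mol to +14.9 kcal/mol; here it lies inside that range. Among these reactions a correction of +14.0 kcal/mol brought the electronic barrier to the one in free energy, within a margin of 0.9 kcal/mol, in at least four cases in five. 20.6 kcal/mol plus 14.0 kcal/mol makes 34.6 kcal/mol; computed: 34.5 kcal/mol; the gap, 0.1 kcal/mol, lies inside the margin.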